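What happens when these two molecules react: `C[C-:8](C)[N+:6]#[CH:4].CCC[C:5]#[N:2]>>CCC[C:5]1=[N:2][C:8](C)(C)[N:6]=[CH:4]1`?

Start with the drawing and with what sits on each reacting atom. Partner A is `[CH:4]#[N+:6][C-:8](C)C`, which bears C4, N6 and C8, and partner B is `CCC[C:5]#[N:2]`, which bears N2 and C5. In partner A, N6 stands between C4 and C8. C8 carries two methyl groups and the formal negative charge, N6 carries the formal positive charge, and C4 carries one hydrogen. In partner B, C5 carries a propyl chain and N2 is the open end of the cyano group.

As drawn, from left to right, this step is a 1,3-dipolar cycloaddition of a nitrile ylide to a cyano group.

Two bonds form, C4-C5 and C8-N2, and nothing breaks as drawn. The product, `CCC[C:5]1=[N:2][C:8](C)(C)[N:6]=[CH:4]1`, holds a five-membered ring. C5-N2 and C4-N6 are each drawn triple on the left and double on the right.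

That leaves several open questions. Does the path stop at an intermediate? How long are the new bonds at the saddle point, and how far has each one come? Which partner gives electrons? What does it cost to bend each partner into shape?

Take the path itself: the path runs in one stage. The saddle point shows lengths of 2.23 Å for C4-C5 and 2.37 Å for C8-N2 at the transition state. Those bonds end as C4-C5 at 1.49 Å at the product end of the path and C8-N2 at 1.46 Å.

To say how far they have come, we need a measure: by bond order is meant the Wiberg bond order in the IAO basis, by charge the IAO charge, at B3LYP-D3(BJ)/def2-SVP. C4-C5 has made 28% of its change in bond order at the transition state, and C8-N2 has made 18% of its change in bond order. On average the two forming bonds stand at 23% of their change in bond order, and this is an early transition state. In the same structure we find C5-N2 with a bond order of 2.59 at the transition state and N6-C8 with a bond order of 1.48.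

Now the electrons. Partner A has given up 0.18 e of charge at the transition state, and partner B has taken up 0.18 e of charge at the transition state. On the orbital side, the gap from the HOMO of partner B to the LUMO of partner A at B3LYP-D3(BJ)/def2-SVP, 8.8 eV, is larger than the gap from the HOMO of partner A to the LUMO of partner B at B3LYP-D3(BJ)/def2-SVP, 5.8 eV.

Next comes the cost of bending, and here energies enter. Unless something else is named, an energy here is an electronic energy at M06-2X/def2-TZVP on geometries from B3LYP-D3(BJ)/def2-SVP in the gas phase and a barrier is counted from the separated molecules. The electronic distortion energy of partner B at B3LYP-D3(BJ)/def2-SVP in the gas phase, 7.4 kcal/mol, is smaller than that of partner A, 11.6 kcal/mol. The calculation also finds an electronic interaction energy of -17.3 kcal/mol between the two distorted partners at the transition state at B3LYP-D3(BJ)/def2-SVP in the gas phase.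

How high is the climb, then? The calculation gives a barrier of 5.2 kcal/mol above the separated molecules, in electronic energy at M06-2X/def2-TZVP//B3LYP-D3(BJ)/def2-SVP in the gas phase.

And where does the step end? It ends with a reaction energy that comes to -58.6 kcal/mol between the separate, relaxed molecules of the two sides, in electronic energy at M06-2X/def2-TZVP//B3LYP-D3(BJ)/def2-SVP in the gas phase.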